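`C[C:9]([S:8][CH2:4][CH:3]=[CH2:1])=[CH2:7]`

Two bonds carry this step: C7-C1 forms and S8-C4 breaks. The starting material `C[C:9]([S:8][CH2:4][CH:3]=[CH2:1])=[CH2:7]` has sulfur S8 tied on one side to the allyl methylene C4 and on the other to the vinyl carbon C9, which also bears a methyl group and the terminal methylene C7. In the product `C[C:9](=[S:8])[CH2:7][CH2:1][CH:3]=[CH2:4]` the allyl piece is attached through its other end. Around these two events the double bonds are redrawn. C9-S8 rises to a double bond and C4-C3 rises to a double bond, while C7-C9 drops to a single bond and C3-C1 drops to a single bond.

At the saddle point the reacting atoms form a ring of six atoms, in a chair shape. That saddle point and the minima on both sides were optimised at B3LYP-D3(BJ)/def2-SVP in the gas phase. Every other level here is a single point on those structures.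

For somebody planning this rearrangement, two questions are open. How high is the barrier? By how much does that figure differ when another level is named beside it?

A word on conventions comes before any figure: energies are given in electronic energy at B3LYP-D3(BJ)/def2-SVP in the gas phase, unless something else is named, and a barrier is counted from the reactant at its lowest located minimum.

The shifts come ahead of the barriers, and the other two levels that share the starting functional are taken at the start. In the calculation, going from B3LYP-D3(BJ)/def2-SVP to B3LYP-D3(BJ)/6-31G(d)//B3LYP-D3(BJ)/def2-SVP, in electronic energy in the gas phase, lowers the barrier, counted from the reactant at its lowest located minimum, by 1.2 kcal/mol. With the triple-zeta set, going from B3LYP-D3(BJ)/def2-SVP to B3LYP-D3(BJ)/def2-TZVP//B3LYP-D3(BJ)/def2-SVP, in electronic energy in the gas phase, raises the barrier, counted from the reactant at its lowest located minimum, by 1.4 kcal/mol.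

Next are the two levels built on a second functional. For one of them, going from B3LYP-D3(BJ)/def2-SVP to M06-2X/6-31G(d)//B3LYP-D3(BJ)/def2-SVP, in electronic energy in the gas phase, raises the barrier, counted from the reactant at its lowest located minimum, by 2.6 kcal/mol. For its partner, going from B3LYP-D3(BJ)/def2-SVP to M06-2X/6-311+G(d,p)//B3LYP-D3(BJ)/def2-SVP, in electronic energy in the gas phase, raises the barrier, counted from the reactant at its lowest located minimum, by 3.5 kcal/mol.

One level with a third functional remains, and here going from B3LYP-D3(BJ)/def2-SVP to ωB97X-D/def2-SVP//B3LYP-D3(BJ)/def2-SVP, in electronic energy in the gas phase, raises the barrier, counted from the reactant at its lowest located minimum, by 5.4 kcal/mol.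

Now the barriers themselves: keeping the structures of the saddle point and of the minima on both sides as B3LYP-D3(BJ)/def2-SVP gave them, the barrier in electronic energy above the reactant at its lowest located minimum in the gas phase is 19.5 kcal/mol at B3LYP-D3(BJ)/def2-SVP, 18.3 kcal/mol at B3LYP-D3(BJ)/6-31G(d), 20.9 kcal/mol at B3LYP-D3(BJ)/def2-TZVP, 23.0 kcal/mol at M06-2X/6-311+G(d,p), 22.1 kcal/mol at M06-2X/6-31G(d) and 24.9 kcal/mol at ωB97X-D/def2-SVP.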